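`C[C:6]#[N+:2][O-:3].c1coc([CH:1]=[S:8])n1`

Two bonds have to be made, C6-S8 and O3-C1, in this reaction: `C[C:6]#[N+:2][O-:3].c1coc([CH:1]=[S:8])n1>>C[C:6]1=[N:2][O:3][C@@H:1](c2ncco2)[S:8]1`. No bond is drawn as broken. C6-N2 goes from a triple bond on the left to a double bond on the right, and S8-C1 drops to a single bond.

The reactant `C[C:6]#[N+:2][O-:3]` has a methyl group on C6, and N2 stands between C6 and O3, with a formal positive charge on N2 and a formal negative charge on O3. The reactant `[S:8]=[CH:1]c1ncco1` has S8 doubly bonded to C1, and C1 carries one hydrogen and an oxazole ring. That oxazole ring is drawn alike on both sides of the arrow. In the product `C[C:6]1=[N:2][O:3][C@@H:1](c2ncco2)[S:8]1`, the atoms C6, N2, O3, C1 and S8 make up a new ring of five atoms, and the formal charges on N2 and O3 are gone. C1 there is bonded to S8, O3, hydrogen and the oxazole ring.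

The step drawn here, read from left to right, is a 1,3-dipolar cycloaddition of a nitrile oxide to a thiocarbonyl group.

To follow these atoms along the path, the numbers need a footing. What follows is electronic energy at B3LYP-D3(BJ)/def2-SVP in the gas phase wherever nothing else is named, with each barrier counted from the complex of the two partners. By bond order is meant the Wiberg bond order in the IAO basis, by charge the IAO charge. Take the atom pairs C6, S8 and O3, C1, the two pairs that have to become bonded: at 2% of the stretch of the path in which the bonds change the electronic energy at B3LYP-D3(BJ)/def2-SVP in the gas phase is 3.4 kcal/mol above the complex of the two partners, with C6-S8 at 2.82 Å (bond order 0.06), O3-C1 at 2.67 Å (0.06).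

Where does the transition state lie? The transition state comes at 35% of the stretch of the path in which the bonds change. Judged by how far the bond changes have come at the transition state, 25% on average (under 40% early, over 60% late), the transition state is early; the per cent of the stretch says where it lies on the way, which is another measure.

How high is the barrier at that transition state? The calculation gives a barrier in electronic energy above the complex of the two partners at B3LYP-D3(BJ)/def2-SVP in the gas phase that comes to 7.1 kcal/mol. Beside it stands a barrier in electronic energy above the complex of the two partners at ωB97M-V/def2-TZVP//B3LYP-D3(BJ)/def2-SVP in the gas phase that comes to 8.3 kcal/mol.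

Do C6-S8 and O3-C1 change together, or one after the other? Along the path O3-C1 lags behind C6-S8. Bond by bond, C6-S8 reaches half of its change at 48% of the stretch of the path in which the bonds change, and O3-C1 reaches half of its change at 66% of that stretch. The path has a single stage.

Turn again to the atom pairs C6, S8 and O3, C1: at 75% of the stretch of the path in which the bonds change the electronic energy at B3LYP-D3(BJ)/def2-SVP in the gas phase is 6.9 kcal/mol below the complex of the two partners, with C6-S8 at 1.93 Å (bond order 0.85), O3-C1 at 1.93 Å (0.57). The point at 75% of that stretch is not the path's end: its energy stands 19.6 kcal/mol above the minimum at the product end of the path. The step as drawn has a -26.5 kcal/mol reaction energy in electronic energy between the minima at the two ends of the path at B3LYP-D3(BJ)/def2-SVP in the gas phase. B3LYP-D3(BJ)/def2-SVP puts this step's reaction energy too high: on the same geometries ωB97M-V/def2-TZVP gives -38.3 kcal/mol.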